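Let us look at what sits on the reacting atoms in `c1ccc([CH:2]=[N+:9]=[N-:4])cc1.c1cc([C:3]#[CH:1])ccn1>>c1ccc([C@@H:2]2[N:9]=[N:4][CH:1]=[C:3]2c2ccncc2)cc1`. C2 carries a phenyl ring and one hydrogen, and it is bound to N9, which carries the terminal N4. C3 carries a pyridine ring, while C1, at the other end of the triple bond, carries a hydrogen. We see two new bonds to make, C2-C3 and N4-C1, and C2-N9 drops to a single bond while C1-C3 drops to a double bond. The product holds a five-membered ring.

As drawn, from left to right, this step is a 1,3-dipolar cycloaddition of a diazo compound to an alkyne.

What should we make of those groups? The forecaster reasoned that the phenyl ring should spread out the dipole and make C2 a weaker nucleophile. It expected that conjugation to be given up as C2 turned tetrahedral, at a cost to the barrier. The pyridine ring was thought to lower the empty orbital of the alkyne and speed the attack of the carbon end. The forecaster judged the orbital match poorer with C2 landing on the substituted C3 than in the other orientation. The barrier would then stand above that of the unsubstituted parents. The forecaster reasoned that trading a triple bond and a dipole for two new bonds and a ring should be exothermic. It expected the lost conjugation at C2 to take back part of that gain.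

Now we need an energy, and a convention for it. The level is ωB97M-V/def2-TZVP//B3LYP-D3(BJ)/def2-SVP in the gas phase, the energies are given in electronic energy and a barrier is counted from the separated molecules, unless something else is named. The saddle point of our step lies at a 13.7 kcal/mol barrier in electronic energy above the separated molecules at ωB97M-V/def2-TZVP//B3LYP-D3(BJ)/def2-SVP in the gas phase. The blind forecast of 19.0 kcal/mol for the barrier in electronic energy above the separated molecules at ωB97M-V/def2-TZVP//B3LYP-D3(BJ)/def2-SVP in the gas phase came out 5.3 kcal/mol too high.

Where do we start the count? The two partners can also form a complex, which gives us a zero of its own. The same saddle point then stands at a 21.0 kcal/mol barrier in electronic energy above the complex of the two partners at ωB97M-V/def2-TZVP//B3LYP-D3(BJ)/def2-SVP in the gas phase. We can ask the same thing of the level that made the geometries. Counted from the complex of the two partners the barrier in electronic energy at B3LYP-D3(BJ)/def2-SVP in the gas phase is 9.0 kcal/mol higher than counted from the separated molecules. The depth of the complex is no sharp number here: in a double-zeta basis close partners borrow each other's basis functions, and that lowers both the complex and the transition state by a few kcal/mol against the separated molecules.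

Let us keep the geometries and change the level of theory. The barrier in electronic energy above the separated molecules in the gas phase, always with the saddle point and the minima on both sides as optimised at B3LYP-D3(BJ)/def2-SVP, comes to 9.9 kcal/mol at B3LYP-D3(BJ)/def2-SVP, 19.3 kcal/mol at B3LYP/6-31G(d), 16.2 kcal/mol at M06-2X/def2-TZVP, 11.2 kcal/mol at PBE0-D3(BJ)/def2-TZVP and 13.7 kcal/mol at ωB97M-V/def2-TZVP. Taking the shifts one by one, going from B3LYP-D3(BJ)/def2-SVP to B3LYP/6-31G(d)//B3LYP-D3(BJ)/def2-SVP, in electronic energy in the gas phase, raises the barrier, counted from the separated molecules, by 9.4 kcal/mol. Next, going from B3LYP-D3(BJ)/def2-SVP to M06-2X/def2-TZVP//B3LYP-D3(BJ)/def2-SVP, in electronic energy in the gas phase, raises the barrier, counted from the separated molecules, by 6.3 kcal/mol. Finally, going from B3LYP-D3(BJ)/def2-SVP to PBE0-D3(BJ)/def2-TZVP//B3LYP-D3(BJ)/def2-SVP, in electronic energy in the gas phase, raises the barrier, counted from the separated molecules, by 1.3 kcal/mol.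

Where does the step lead? The two sides differ by a reaction energy of -53.4 kcal/mol in electronic energy between the separate, relaxed molecules of the two sides at ωB97M-V/def2-TZVP//B3LYP-D3(BJ)/def2-SVP in the gas phase. The blind forecast of -40.0 kcal/mol for the reaction energy in electronic energy between the separate, relaxed molecules of the two sides at ωB97M-V/def2-TZVP//B3LYP-D3(BJ)/def2-SVP in the gas phase came out 13.4 kcal/mol too high. The path itself closes with a reaction energy of -46.1 kcal/mol in electronic energy between the minima at the two ends of the path at ωB97M-V/def2-TZVP//B3LYP-D3(BJ)/def2-SVP in the gas phase. Its ends also show a reaction energy of -41.2 kcal/mol in electronic energy between the minima at the two ends of the path at B3LYP-D3(BJ)/def2-SVP in the gas phase.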